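`CO[C:8](=[O:1])[CH-:9][N+:2]#[C:4]c1ccc(F)cc1>>CO[c:8]1[o:1][c:4](-c2ccc(F)cc2)[n:2][cH:9]1`

`CO[C:8](=[O:1])[CH-:9][N+:2]#[C:4]c1cccnc1>>CO[c:8]1[o:1][c:4](-c2cccnc2)[n:2][cH:9]1`

Each of the two reactions drawn here, read from left to right, is a ring closure of a C-acyl nitrile ylide to an oxazole.

Both reactions run on the same core. Each molecule is a methyl ester with C8 as its carbonyl carbon and O1 as its carbonyl oxygen. C8 is joined to C9, the carbon that bears one hydrogen and the negative charge, and C9 is joined to N2, the positively charged nitrogen. N2 has a triple bond to C4, so C9, N2 and C4 form the nitrile ylide part of each molecule. In both reactions C4-O1 forms, and no bond breaks as drawn. C8-O1 drops to a single bond, and C9-C8 rises to a double bond. C4-N2, a triple bond in the reactant, ends as a ring bond.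

The one group that differs stands on C4. The 4-fluorophenyl member has a benzene ring there, with fluorine opposite the point of attachment. The 3-pyridyl member has a pyridine ring, with one carbon between its ring nitrogen and the point of attachment. This group sits directly on a reacting atom: C4 is one end of the new bond.

Each product is an oxazole, a five-membered ring. Its ring runs O1, C4, N2, C9, C8, with the methoxy group on C8, the varied group on C4 and a hydrogen on C9.

No structure is optimised anew for the other kind of energy: geometries and harmonic frequencies are those of B3LYP-D3(BJ)/def2-SVP; which barrier is the lower is said only for gaps over 1.0 kcal/mol; the level B3LYP-D3(BJ)/def2-SVP and the gas phase apply to every barrier here; for either member a barrier is the height above the reactant at its lowest located minimum; 298.15 K and 1 atm, ideal gas, are the conditions of the free energies.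

In electronic energy the calculation gives 7.1 kcal/mol for the 4-fluorophenyl member and 6.0 kcal/mol for the 3-pyridyl member; between the two lies a gap of 1.1 kcal/mol, the 3-pyridyl member being the lower.

The barriers in free energy are 7.9 kcal/mol for the 4-fluorophenyl member and 7.0 kcal/mol for the 3-pyridyl member; the gap, 0.9 kcal/mol, is too close to call.

With the change of the kind of energy the 4-fluorophenyl member's barrier moves by +0.8 kcal/mol and the 3-pyridyl member's by +1.0 kcal/mol; the 3-pyridyl member's barrier less the 4-fluorophenyl member's makes a gap of -1.1 kcal/mol before the change and of -0.9 kcal/mol after, a move of 0.2 kcal/mol.

Across 39 counted pairs of 40 reactions in this class, a single barrier moves by a median of 0.8 kcal/mol, the gap of a pair by a median of 0.4 kcal/mol, signs left aside; eight of ten gaps stay within 0.9 kcal/mol; 22 of the pairs have a gap that is called in electronic energy: in free energy the order is kept in 16 of these, turned round in none and too close to call in 6; the count takes in this pair too.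

Should a further pair of this class come up, carry the gap over from electronic energy to free energy unchanged and allow 0.9 kcal/mol, which covers eight cases of ten; the barriers themselves move at least twice as far: 0.8 kcal/mol in the median against 0.4 kcal/mol; none of these numbers says how accurate the harmonic treatment is.

This pair's own move of the gap, 0.2 kcal/mol, lies within the 0.9 kcal/mol that covers eight cases of ten; the order of the two is called in electronic energy and too close to call in free energy.

How often such an estimate holds was counted on some computed cases of the class; for further cases it may hold less often.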